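The step as drawn is `Cl/[CH:2]=[CH:6]/[CH:4]=[CH2:7].c1coc(C[CH:3]=[O:8])c1>>Cl[C@H:2]1[CH:6]=[CH:4][CH2:7][C@@H:3](Cc2ccco2)[O:8]1`. A chlorine sits on C2, one end of the chain C2, C6, C4, C7, and C7 is a methylene end. C3 is the aldehyde carbon, double-bonded to O8, and it carries a methylene group that leads to a furan ring.

As drawn, from left to right, this step is a hetero-Diels-Alder reaction of a diene with a heterodienophile.

What must change? Two bonds form, C7-C3 and C2-O8. C4-C6 rises to a double bond. C6-C2, C7-C4 and C3-O8 each drop to a single bond. The drawn product holds a six-membered ring. The calculated transition state is endo, and its reacting atoms form a ring of six.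

What could be said before any number? The forecaster reasoned that the chlorine would slow the step by lowering the electron richness of the diene. It reasoned that an aldehyde with no Lewis acid would be a weak partner, and that its carbon-oxygen pi bond would be harder to break than that of an alkene. The forecaster argued that trading two pi bonds for two new sigma bonds should release energy. It expected less release than in an all-carbon case because the carbonyl pi bond would be strong. It expected a further gain for the chlorine next to the ring oxygen from the oxygen lone pairs.

How high is the barrier, then? The terms have to be fixed before that can be answered: unless something else is named, an energy here is an electronic energy at ωB97M-V/def2-TZVP on geometries from B3LYP-D3(BJ)/def2-SVP in the gas phase and a barrier is counted from the separated molecules. On those terms the calculation arrives at a 22.0 kcal/mol barrier above the separated molecules, in electronic energy at ωB97M-V/def2-TZVP//B3LYP-D3(BJ)/def2-SVP in the gas phase. The blind forecast of 29.0 kcal/mol for the barrier in electronic energy above the separated molecules at ωB97M-V/def2-TZVP//B3LYP-D3(BJ)/def2-SVP in the gas phase proved 7.0 kcal/mol too high.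

But is the separated pair the only sensible place to start counting? The two partners can also sit together as a complex. From that starting point the calculation has a 25.8 kcal/mol barrier above the complex of the two partners, in electronic energy at ωB97M-V/def2-TZVP//B3LYP-D3(BJ)/def2-SVP in the gas phase. How far apart do the two zeros lie on the geometry's own level?

Counted from the complex of the two partners the barrier in electronic energy at B3LYP-D3(BJ)/def2-SVP in the gas phase is 5.5 kcal/mol higher than counted from the separated molecules. One caution: in a basis of this size each partner borrows the other's basis functions once the two are close, which lowers the complex and the transition state by a few kcal/mol against the separated molecules (basis-set superposition).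

What happens to the barrier when the method changes and the structures stay put? Level after level on the same structures (the saddle point and the minima on both sides, from B3LYP-D3(BJ)/def2-SVP), the barrier in electronic energy above the separated molecules in the gas phase reads 16.3 kcal/mol at B3LYP-D3(BJ)/def2-SVP, 20.4 kcal/mol at B3LYP-D3(BJ)/def2-TZVP, 23.4 kcal/mol at ωB97X-D/def2-TZVP and 22.0 kcal/mol at ωB97M-V/def2-TZVP. Now take the geometry's own level as the reference. Going from B3LYP-D3(BJ)/def2-SVP to B3LYP-D3(BJ)/def2-TZVP//B3LYP-D3(BJ)/def2-SVP, in electronic energy in the gas phase, raises the barrier, counted from the separated molecules, by 4.1 kcal/mol, and going from B3LYP-D3(BJ)/def2-SVP to ωB97X-D/def2-TZVP//B3LYP-D3(BJ)/def2-SVP, in electronic energy in the gas phase, raises the barrier, counted from the separated molecules, by 7.1 kcal/mol.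

Where does the step lead? The path closes with a -25.8 kcal/mol reaction energy between the minima at the two ends of the path, in electronic energy at ωB97M-V/def2-TZVP//B3LYP-D3(BJ)/def2-SVP in the gas phase. The same two minima have a -25.3 kcal/mol reaction energy between the minima at the two ends of the path, in electronic energy at B3LYP-D3(BJ)/def2-SVP in the gas phase. The step also has a -32.3 kcal/mol reaction energy between the separate, relaxed molecules of the two sides, in electronic energy at ωB97M-V/def2-TZVP//B3LYP-D3(BJ)/def2-SVP in the gas phase. The blind forecast of -17.0 kcal/mol for the reaction energy in electronic energy between the separate, relaxed molecules of the two sides at ωB97M-V/def2-TZVP//B3LYP-D3(BJ)/def2-SVP in the gas phase proved 15.3 kcal/mol too high.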